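Reacting atoms and what sits on them, as drawn: `Fc1ccc(C[C:9]#[CH:4])cc1.C[S:3][OH:8]>>C[S@:3](/[CH:4]=[CH:9]/Cc1ccc(F)cc1)=[O:8]`. C4 is the terminal alkyne carbon and bears one hydrogen; C9, the internal alkyne carbon, bears a methylene group that links it to a benzene ring with fluorine para to that link. The step drawn here, read from left to right, is a syn addition of a sulfenic acid to an alkyne over five centres, giving the vinyl sulfoxide. The alkyne is one molecule, and the sulfenic acid is the other: S3 bears a methyl group and a single bond to O8, and O8 bears H8, the hydrogen that changes place, two bonds away from S3. Two bonds form: C4-S3 joins sulfur to the terminal carbon, and C9-H8 puts the hydrogen from oxygen onto the internal carbon. One bond breaks: O8-H8 is lost. C9-C4 drops to a double bond from the triple bond of the alkyne, and S3-O8 rises from a single to a double bond. In the product, C4 and C9 each bear one hydrogen, and the alkene is drawn trans, with S3 on C4 opposite the methylene on C9. S3 now carries three groups, namely the methyl group, O8 as the sulfoxide oxygen and the vinyl carbon C4, and it is drawn as a stereocentre.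

B3LYP-D3(BJ)/def2-SVP for energies, geometries and harmonic frequencies alike, ideal gases at 298.15 K and 1 atm each; in this class two molecules meet at the saddle point, and barriers count from the separated molecules. Zero-point energy, thermal enthalpy and entropy all change on the way up; the first two changes, and minus the temperature times the third, make the electronic barrier a free energy of activation. This step's correction, +11.3 kcal/mol, is the barrier in free energy, 20.1 kcal/mol, less the electronic barrier, 8.8 kcal/mol. Taken alone the entropy term amounts to +13.0 kcal/mol; joining two freely moving molecules into one unit at the saddle point trades translation and rotation for vibration. 338 of this class's steps give a median correction of +10.7 kcal/mol; their middle four fifths span +9.4 kcal/mol to +12.2 kcal/mol; the step told here lies inside that range. On a further step of the class add 10.7 kcal/mol to the electronic barrier and keep a margin of 1.5 kcal/mol: that held in at least four of five counted steps. Checked on this step itself: 19.5 kcal/mol from the rule, 20.1 kcal/mol from the calculation, a distance of 0.6 kcal/mol, inside the margin.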